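Start with what sits on the reacting atoms. The 3-chlorophenyl member is drawn as `[CH2:9]=[O+:5][O-:1].Clc1cccc([CH:2]=[CH2:8])c1>>Clc1cccc([C@@H:2]2[CH2:9][O:5][O:1][CH2:8]2)c1`, and the 2-thienyl member as `[CH2:9]=[O+:5][O-:1].c1csc([CH:2]=[CH2:8])c1>>c1csc([C@H:2]2[CH2:9][O:5][O:1][CH2:8]2)c1`. Both use the same small partner, `[CH2:9]=[O+:5][O-:1]`. In both, the ring stands directly on C2, the inner carbon of the vinyl group, while C8, the outer carbon, carries hydrogens alone. Two bonds form, C9-C2 and O1-C8. C9-O5 drops to a single bond, and C2-C8 drops to a single bond. The drawn product has a five-membered ring. The one change is the group on C2, an atom that gains a bond. In the 3-chlorophenyl ring the chlorine stands meta to the ring carbon that holds C2. In the 2-thienyl ring the sulfur is bonded directly to that ring carbon.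

From these structures the forecaster reasoned that positive charge would build at C2. The forecaster thought the thienyl ring would give electrons strongly to that centre and would lift the filled orbital of the vinyl group. It expected the meta chlorine to pull electrons away and to leave the charge at C2 poorly supported. The forecaster pictured the dipole lying close to the ring, and it expected the sulfur ring to give the slightly more attractive contact. The forecaster concluded that the 2-thienyl member would have the lower barrier, and it also guessed the size of the gap.

Barriers are counted from the separated molecules; unless something else is named they are given in electronic energy, in the gas phase, at ωB97M-V/def2-TZVP//B3LYP-D3(BJ)/def2-SVP. On the order of the two barriers, the blind forecast that the 2-thienyl member would have the lower barrier does not hold: the barrier in electronic energy above the separated molecules at ωB97M-V/def2-TZVP//B3LYP-D3(BJ)/def2-SVP in the gas phase for the 2-thienyl member, -2.5 kcal/mol, is higher than that for the 3-chlorophenyl member, -4.2 kcal/mol. The blind forecast of 1.5 kcal/mol for the gap by which the 2-thienyl member would lie below the other, both barriers taken in electronic energy above the separated molecules at ωB97M-V/def2-TZVP//B3LYP-D3(BJ)/def2-SVP in the gas phase, came out 3.2 kcal/mol too large. In the calculation, the barrier in electronic energy above the separated molecules at ωB97M-V/def2-TZVP//B3LYP-D3(BJ)/def2-SVP in the gas phase of the 3-chlorophenyl member lies 1.7 kcal/mol below that of the 2-thienyl member.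

Now each transition state, endo in both members. Bond orders are Wiberg bond orders in the IAO basis and charges are IAO charges, at B3LYP-D3(BJ)/def2-SVP. The ring stands on C2, and the next bond to ask about is C9-C2. The optimised structures have 2.47 Å for C9-C2 and 2.36 Å for O1-C8 at the transition state of the 3-chlorophenyl member, and 2.44 Å for C9-C2 and 2.31 Å for O1-C8 at the transition state of the 2-thienyl member. The two members are about the same in the C9-C2 distance, the charge on C9, the charge on O1, the charge on C2 and the charge on C8, all at the transition state. The other new bond is O1-C8. O1-C8 at the transition state of the 3-chlorophenyl member, 2.36 Å, is longer than that bond at the transition state of the 2-thienyl member, 2.31 Å.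

How evenly do the two new bonds come in? At the transition state of the 3-chlorophenyl member, O1-C8 and C9-C2 are about equally far along, and at the transition state of the 2-thienyl member, O1-C8 and C9-C2 are about equally far along. Along the path, the transition state is early in both members.

Where does the step end? In the calculation, the reaction energy in electronic energy between the separate, relaxed molecules of the two sides at ωB97M-V/def2-TZVP//B3LYP-D3(BJ)/def2-SVP in the gas phase for the 2-thienyl member, -67.7 kcal/mol, is higher than that for the 3-chlorophenyl member, -69.0 kcal/mol. For a second look at the barriers, the barrier in electronic energy above the separated molecules at B3LYP-D3(BJ)/def2-SVP in the gas phase for the 3-chlorophenyl member, -7.1 kcal/mol, is lower than that for the 2-thienyl member, -5.5 kcal/mol.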